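In the sultine `O=[S@@:4]1[CH2:3][CH:1]=[CH:7][C@@H:5](c2ccoc2)[O:6]1`, C5 bears a furan ring and one hydrogen, and the furan is joined through a ring carbon that is not adjacent to the furan oxygen. S4 bears an exocyclic oxygen, drawn doubly bonded. C3 is a methylene carbon between S4 and C1, while C1 and C7 are the two alkene carbons of the six-membered ring, which runs S4, C3, C1, C7, C5, O6. Both S4 and C5 are drawn as stereocentres. The reaction as drawn is `O=[S@@:4]1[CH2:3][CH:1]=[CH:7][C@@H:5](c2ccoc2)[O:6]1>>O=[S:4]=[O:6].c1cc(/[CH:5]=[CH:7]/[CH:1]=[CH2:3])co1`. The step drawn here, read from left to right, is a retro-hetero-Diels-Alder loss of sulfur dioxide from a sultine to a diene. The product side holds two molecules, sulfur dioxide `O=[S:4]=[O:6]` and the diene `c1cc(/[CH:5]=[CH:7]/[CH:1]=[CH2:3])co1`. Sulfur dioxide contains S4, O6 and the exocyclic oxygen. The diene contains the carbon chain C3, C1, C7, C5, with the furan ring on C5 and a methylene end at C3. Two bonds break, C3-S4 and C5-O6. C3-C1 rises to a double bond. C7-C5 also rises to a double bond, and the furan ring and C1 are drawn trans across it. C1-C7 drops to a single bond. O6-S4 rises to a double bond. The comparison is of electronic energies in the gas phase; the geometries come from B3LYP-D3(BJ)/def2-SVP and stay the same at both levels; by reaction energy is meant the difference between the separate, relaxed molecules of the two sides. At M06-2X/def2-TZVP this step's reaction energy is 6.7 kcal/mol; at ωB97M-V/def2-TZVP it is 5.7 kcal/mol; the shift is -1.0 kcal/mol. Over 326 counted steps of this class, the shift has a median of -2.0 kcal/mol, eight of ten from -2.5 kcal/mol to -1.1 kcal/mol; this step, one of those counted, lies over that span. On a further step of the class, the estimate of the reaction energy at ωB97M-V/def2-TZVP is the value at M06-2X/def2-TZVP less 2.0 kcal/mol; 0.9 kcal/mol is the margin, as far as that span reaches from the median; what the margin covers is the shift's spread among the counted steps, not the error of either level. This step by the rule: 6.7 kcal/mol less 2.0 kcal/mol comes to 4.7 kcal/mol; the value computed at ωB97M-V/def2-TZVP is 5.7 kcal/mol, 1.0 kcal/mol away, outside the margin.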